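`CC(C)(C)[C:8]#[CH:2].C[S:7][OH:9]>>CC(C)(C)/[CH:8]=[CH:2]/[S@:7](C)=[O:9]`

`FC(F)(F)[C:8]#[CH:2].C[S:7][OH:9]>>C[S@@:7](/[CH:2]=[CH:8]/C(F)(F)F)=[O:9]`

The two reactions shown share their class: either one, taken from left to right as drawn, is a syn addition of a sulfenic acid to an alkyne over five centres, giving the vinyl sulfoxide.

The single change between the two structures is the group bonded to C8: a tert-butyl group in the tert-butyl member, a trifluoromethyl group in the trifluoromethyl member. On the left-hand side of each reaction stand two molecules: an alkyne with its triple bond between C8 and C2, and the sulfenic acid, in which a methyl group is bonded to S7, S7 to O9 and O9 to H9. On the right-hand side stands one molecule, the vinyl sulfoxide. It has two bonds that the left-hand side lacks, C8-H9 and C2-S7, and the O9-H9 bond is gone. C8-C2 is drawn there as a double bond. The sulfur-oxygen bond, drawn single on the left-hand side, is drawn double. On both sides of each reaction the changed group is bonded directly to C8, itself an atom whose bonds change.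

Neither the level nor the medium changes: each number is a reaction energy at B3LYP-D3(BJ)/def2-SVP in the gas phase; reactants and products keep the structures optimised at B3LYP-D3(BJ)/def2-SVP, where their harmonic frequencies are computed as well; two reaction energies within 1.0 kcal/mol of each other are too close to call; otherwise the more negative one is named as the lower; for both members the reaction energy is taken between the separate, relaxed molecules of the two sides, right-hand side less left-hand side; free energy is meant at 298.15 K, with each molecule as an ideal gas at 1 atm; where two molecules become one, the free motion of two is traded for vibration in one, and the entropy so lost puts the reaction energy in free energy above the electronic one. The tert-butyl member's reaction energy in electronic energy amounts to -25.9 kcal/mol, the trifluoromethyl member's to -32.3 kcal/mol; the difference comes to 6.4 kcal/mol, and the lower value belongs to the trifluoromethyl member. The tert-butyl member has a reaction energy of -11.4 kcal/mol in free energy, the trifluoromethyl member one of -18.0 kcal/mol: a difference of 6.6 kcal/mol, and the trifluoromethyl member lies lower. Run the trifluoromethyl member's reaction forwards and the tert-butyl member's backwards, on paper: the energy of that exchange is the trifluoromethyl member's reaction energy less the tert-butyl member's. The step from electronic energy to free energy changes the reaction energy of the tert-butyl member by +14.5 kcal/mol and that of the trifluoromethyl member by +14.3 kcal/mol; the difference was -6.4 kcal/mol and becomes -6.6 kcal/mol: a change of 0.2 kcal/mol. From 172 reactions of this class 217 pairs were formed and counted: 0.4 kcal/mol is the median size of a difference's change, 14.9 kcal/mol that of a reaction energy's shift; in eight pairs out of ten the change is 0.8 kcal/mol or less; a lower member can be named in electronic energy in 144 pairs: in free energy the same member is lower in 135, the other in none, and the call is too close in 9; this pair is part of that count. For a pair of the class that was not counted, the difference in electronic energy is kept as the estimate in free energy, with 0.8 kcal/mol either way covering eight cases out of ten; the lower member stays the lower in 135 of 144 pairs that can be ranked; for a single reaction energy the median shift is 14.9 kcal/mol, two times the difference's 0.4 kcal/mol or more; the 0.8 kcal/mol reflects how the differences scatter, not how accurate the harmonic treatment is. Held against that rule, this pair's difference changes by 0.2 kcal/mol, within the rule's 0.8 kcal/mol; the trifluoromethyl member stays the lower member, in electronic energy and in free energy.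

How often such an estimate holds was counted on some computed cases of the class; for further cases it may hold less often.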